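As drawn, the ylide `C/[N+:6]([CH2-:1])=[CH:2]/C#N` has a central N6 that bears a methyl group and a formal positive charge. On one side of N6 stands C1, a bare methylene end with the formal negative charge; on the other stands C2, which carries the cyano group. The alkene `CO[CH:3]=[CH2:7]` has the methoxy group on C3, and C7 is an unsubstituted methylene end. C2-C3 forms and C1-C7 forms in the same step, so a ring closes, and the product `CO[C@H:3]1[C@@H:2](C#N)[N:6](C)[CH2:1][CH2:7]1` holds the methoxy and cyano groups on neighbouring ring carbons. The transition state treated here is the exo one.

The forecaster reasoned that cycloadditions of such ylides to simple alkenes should be quick. It reasoned that the given regiochemistry joins the two nucleophilic ends and should therefore cost something against the best pairing. The forecaster expected a strong release of energy, since two pi bonds would become two sigma bonds in an unstrained ring. It thought that the loss of the ylide's conjugation should temper this release.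

A convention comes before any energy: barriers are counted from the separated molecules; unless something else is named they are given in electronic energy, in the gas phase, at ωB97M-V/def2-TZVP//B3LYP-D3(BJ)/def2-SVP. For this saddle point the calculation finds a barrier in electronic energy above the separated molecules at ωB97M-V/def2-TZVP//B3LYP-D3(BJ)/def2-SVP in the gas phase that comes to 6.5 kcal/mol. On the height of the climb, the blind forecast of 12.0 kcal/mol for the barrier in electronic energy above the separated molecules at ωB97M-V/def2-TZVP//B3LYP-D3(BJ)/def2-SVP in the gas phase was 5.5 kcal/mol too high. The two sides of the reaction are separated by a -60.0 kcal/mol reaction energy in electronic energy between the separate, relaxed molecules of the two sides at ωB97M-V/def2-TZVP//B3LYP-D3(BJ)/def2-SVP in the gas phase. The blind forecast of -40.0 kcal/mol for the reaction energy in electronic energy between the separate, relaxed molecules of the two sides at ωB97M-V/def2-TZVP//B3LYP-D3(BJ)/def2-SVP in the gas phase was 20.0 kcal/mol too high.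

The same saddle point carries other numbers once the kind of energy is changed. Adding the vibrational ground state yields a barrier in electronic energy with zero-point energy above the separated molecules at ωB97M-V/def2-TZVP//B3LYP-D3(BJ)/def2-SVP in the gas phase that comes to 8.2 kcal/mol. The thermal terms then lead to a barrier in enthalpy above the separated molecules at ωB97M-V/def2-TZVP//B3LYP-D3(BJ)/def2-SVP in the gas phase that comes to 7.4 kcal/mol. The next kind is a barrier in free energy (harmonic, 1 atm) above the separated molecules at ωB97M-V/def2-TZVP//B3LYP-D3(BJ)/def2-SVP in the gas phase that comes to 21.7 kcal/mol. With the other treatment of the soft vibrations one obtains a barrier in free energy (low modes after Grimme, 1 atm) above the separated molecules at ωB97M-V/def2-TZVP//B3LYP-D3(BJ)/def2-SVP in the gas phase that comes to 21.5 kcal/mol. The standard state of a free energy for a dissolved species fixes each species at unit molar concentration in place of the pressure convention of an ideal gas. In that state the result is a barrier in free energy (low modes after Grimme, 1 M) above the separated molecules at ωB97M-V/def2-TZVP//B3LYP-D3(BJ)/def2-SVP in the gas phase that comes to 19.6 kcal/mol.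

Turning to the level of theory, keeping the structures of the saddle point and of the minima on both sides as B3LYP-D3(BJ)/def2-SVP gave them, the barrier in electronic energy above the separated molecules in the gas phase is 1.6 kcal/mol at B3LYP-D3(BJ)/def2-SVP, 6.2 kcal/mol at M06-2X/def2-TZVP, 0.4 kcal/mol at PBE0-D3(BJ)/def2-SVP, 3.5 kcal/mol at PBE0-D3(BJ)/def2-TZVP and 6.5 kcal/mol at ωB97M-V/def2-TZVP. Against the geometry's own level, going from B3LYP-D3(BJ)/def2-SVP to M06-2X/def2-TZVP//B3LYP-D3(BJ)/def2-SVP, in electronic energy in the gas phase, raises the barrier, counted from the separated molecules, by 4.6 kcal/mol. Within the second family of functionals, going from B3LYP-D3(BJ)/def2-SVP to PBE0-D3(BJ)/def2-SVP//B3LYP-D3(BJ)/def2-SVP, in electronic energy in the gas phase, lowers the barrier, counted from the separated molecules, by 1.2 kcal/mol, and going from B3LYP-D3(BJ)/def2-SVP to PBE0-D3(BJ)/def2-TZVP//B3LYP-D3(BJ)/def2-SVP, in electronic energy in the gas phase, raises the barrier, counted from the separated molecules, by 1.9 kcal/mol. The medium comes last: going from the gas phase to a conductor-like polarizable continuum model of toluene at B3LYP-D3(BJ)/def2-SVP, in electronic energy, raises the barrier, counted from the separated molecules, by 1.2 kcal/mol. For the second continuum, going from the gas phase to a conductor-like polarizable continuum model of acetonitrile at B3LYP-D3(BJ)/def2-SVP, in electronic energy, raises the barrier, counted from the separated molecules, by 2.2 kcal/mol.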